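What does one think on seeing `C=CC[N+:3](=[CH2:5])[O-:6].CCC[CH:9]=[CH2:8]>>C=CC[N:3]1[CH2:5][C@H:9](CCC)[CH2:8][O:6]1`? The forecaster reasoned at the outset that a nitrone should add across the double bond of a simple terminal alkene. The drawing supplies the rest. N3 bears an allyl group, a double bond to C5 and a single bond to O6, with a formal plus charge on N3 and a formal minus charge on O6. On the other molecule, C9 bears a propyl group and is doubly bonded to the methylene end C8.

The step drawn here, read from left to right, is a 1,3-dipolar cycloaddition of a nitrone to an alkene.

Partner A is `C=CC[N+:3](=[CH2:5])[O-:6]`, which bears N3, C5 and O6, and partner B is `[CH2:8]=[CH:9]CCC`, which bears C8 and C9. Two bonds form, C5-C9 and O6-C8, and the product holds a ring of five atoms.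

What has to be known about this step? There are three things: how high the barrier stands, how long the forming bonds are at the saddle point, and how far along the path that point lies. A forecast can be made for each before any calculation.

Take the barrier. The forecaster reasoned that the propyl group on C9 would act as an alkyl donor with no conjugating ability. It reasoned that the orbital match between dipole and alkene should therefore be weak. The forecaster expected that bringing two molecules together would add a large free-energy penalty, so the free-energy barrier should sit above the electronic one.

Next, the lengths. The forecaster expected bond formation at the internal carbon C9 to trail, which would leave C5-C9 somewhat long at the saddle point. The forecaster assumed that O6-C8 would be a little more advanced in relative terms at the open terminus. It also reasoned that oxygen-carbon partial bonds would be long in absolute terms.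

That leaves the position of the saddle point. The forecaster concluded that bond formation would stand roughly midway and that the transition state would be central.

Now the calculation has to answer. Unless the sentence names something else, read every energy as free energy (low modes after Grimme, 1 atm) at ωB97M-V/def2-TZVP on geometries from B3LYP-D3(BJ)/def2-SVP in the gas phase and every barrier as measured from the separated molecules.

What separates the frontier orbitals of the two molecules? The gap from the HOMO of partner A to the LUMO of partner B at B3LYP-D3(BJ)/def2-SVP, 6.5 eV, and the gap from the HOMO of partner B to the LUMO of partner A at B3LYP-D3(BJ)/def2-SVP, 6.4 eV, are about the same.

What lies between the two ends of the step? The calculation gives a reaction energy of -15.7 kcal/mol at ωB97M-V/def2-TZVP//B3LYP-D3(BJ)/def2-SVP in the gas phase, in free energy (low modes after Grimme, 1 atm), between the separate, relaxed molecules of the two sides. And how high is the pass between those ends? The computed answer is a 28.9 kcal/mol barrier at ωB97M-V/def2-TZVP//B3LYP-D3(BJ)/def2-SVP in the gas phase, in free energy (low modes after Grimme, 1 atm), above the separated molecules. The blind forecast of 29.0 kcal/mol for the barrier in free energy (low modes after Grimme, 1 atm) above the separated molecules at ωB97M-V/def2-TZVP//B3LYP-D3(BJ)/def2-SVP in the gas phase came out 0.1 kcal/mol too high, which counts as a hit.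

Does anything stop on the way over that pass? The path runs in one stage.

How long are the forming bonds at the top? The optimised structure has C5-C9 at 2.14 Å at the transition state. The forecast of 2.25 Å for C5-C9 came out 0.11 Å too long, which counts as a hit.

What about the bond to oxygen? The same structure has O6-C8 at 2.15 Å. The forecast of 2.20 Å for O6-C8 came out 0.05 Å too long, which counts as a hit.

What do those distances have to be compared with? The finished ring has C5-C9 at 1.56 Å at the product end of the path and O6-C8 at 1.43 Å.

A distance still leaves open how much bonding is present, and that needs a different measure. The charges are IAO charges and the bond orders are of Wiberg's kind, in the IAO basis, at B3LYP-D3(BJ)/def2-SVP.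

What bonding do the new contacts carry? The saddle point shows a C5-C9 bond order of 0.41 at the transition state and an O6-C8 bond order of 0.35. What of the bonds that the partners brought with them? The same structure carries a C5-N3 bond order of 1.35, a C9-C8 bond order of 1.52 and an N3-O6 bond order of 1.22.

And what do the four ring atoms that react carry in charge? At C5 the path pairs a charge of -0.28 e on C5 at the reactant end of the path with a charge of -0.19 e on C5 at the transition state. At O6 the pair is a charge of -0.49 e on O6 at the reactant end of the path and a charge of -0.43 e on O6 at the transition state. On the alkene, C9 shows a charge of -0.13 e on C9 at the reactant end of the path and a charge of -0.16 e on C9 at the transition state. Its neighbour C8 shows a charge of -0.28 e on C8 at the reactant end of the path and a charge of -0.23 e on C8 at the transition state.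

How far have the forming bonds come, set against their whole change? C5-C9 stands at 41% of its change in bond order, and O6-C8 stands at 36% of its change in bond order. The forecaster's guess that C5-C9 would trail O6-C8 does not hold: C5-C9 is slightly ahead. On average the two forming bonds stand at 39% of their change in bond order. The pair shows a synchronicity of 0.93 at the transition state.

The blind forecast that the transition state would be central does not hold: the saddle point is early.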